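Look at `O[CH:6]=[O:5].O1[CH2:3][CH:8]1[CH3:1]>>O[CH:6]([OH:5])[CH2:3]O[CH:8]=[CH2:1]` and ask which bonds among C6, C3, C8, C1, O5 and H1 have to be made and broken. This step is classed by the bonds that change in it: a carbon-carbon bond forms, a hydrogen-oxygen bond forms, a carbon-carbon bond breaks, a carbon-hydrogen bond breaks, a carbon-carbon single bond becomes a double bond and a carbon-oxygen double bond becomes a single bond; the other members are steps that start from two molecules, taken from a public data set and computed anew, that share this pattern. Membership goes by the changing bonds and by which of them share an atom, not by what else the molecules bear; the largest member has 10 non-hydrogen atoms.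

What are the two molecules? On the left stands formic acid, `[O:5]=[CH:6]O`: C6 carries one hydrogen, a hydroxyl group and the doubly bound O5. Beside it stands methyloxirane, `[CH3:1][CH:8]1[CH2:3]O1`, a three-membered ring of an oxygen, C3 and C8. C3 is a methylene carbon; C8 carries one hydrogen and the methyl carbon C1, and H1 is one of the three hydrogens on C1. Which bonds go? C3-C8 breaks, the carbon-carbon bond of the three-membered ring, and C1-H1 breaks at the methyl group. Which bonds are new? C6-C3 forms between the acid carbon and the methylene carbon, and O5-H1 forms at the carbonyl oxygen of the acid. C6-O5 drops to a single bond, and C8-C1 rises to a double bond. At the saddle point the reacting atoms form a ring of six atoms: C6, C3, C8, C1, H1 and O5. The product, `[CH2:1]=[CH:8]O[CH2:3][CH:6](O)[OH:5]`, is an open chain: C6 now bears two hydroxyl groups, one hydrogen and C3, and an oxygen links C3 to the vinyl group of C8 and C1.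

In this class two molecules meet at the saddle point; its barriers here are measured from the separated molecules, at B3LYP-D3(BJ)/def2-SVP, on that level's own geometries and harmonic frequencies, each gas ideal at 1 atm, 298.15 K. To the electronic barrier are added the changes in zero-point energy and thermal enthalpy and the entropy term, which is minus the temperature times the change in entropy. In free energy the barrier of this step reads 72.4 kcal/mol, in electronic energy 62.1 kcal/mol: they differ by the correction, +10.3 kcal/mol. Two molecules become one unit at the saddle point, so free motion turns into vibration: the entropy term alone comes to +13.1 kcal/mol. 48 steps of the class are counted: their median correction is +10.3 kcal/mol, and four of five run from +8.5 kcal/mol to +12.5 kcal/mol; this step's correction lies inside that range. With only the electronic barrier of a further step in hand: add 10.3 kcal/mol, keep 2.2 kcal/mol as margin; at least four of five counted steps lay inside. 62.1 kcal/mol plus 10.3 kcal/mol makes 72.4 kcal/mol; computed: 72.4 kcal/mol; the gap, 0.0 kcal/mol, lies inside the margin.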